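Faced with `C/[N+:9]([CH2-:2])=[CH:5]/[C:4](C)=O.C[C:8](C(F)(F)F)=[CH2:6]>>C[N:9]1[CH2:2][CH2:6][C@@:8](C)(C(F)(F)F)[C@@H:5]1[C:4](C)=O`, the forecaster thought that the unsubstituted C2 would be the more nucleophilic end of the dipole. The step drawn here, read from left to right, is a 1,3-dipolar cycloaddition of an azomethine ylide to an alkene. Partner A is `[CH2-:2]/[N+:9](C)=[CH:5]\[C:4](C)=O`, which bears C2, C4, C5 and N9, and partner B is `[CH2:6]=[C:8](C)C(F)(F)F`, which bears C6 and C8. In partner A, N9 carries a methyl group and a formal positive charge, C2 is a methylene end with a formal negative charge, and C5 is joined to N9 by a double bond. C5 also bears the acetyl group. In partner B, C6 is the methylene end of the double bond and C8 bears a methyl group and the trifluoromethyl group. Two new bonds form, C2-C6 and C5-C8, while C8-C6 and C5-N9 each drop to a single bond. The product `CC(=O)[C@@H]1N(C)CC[C@@]1(C)C(F)(F)F` holds a five-membered ring.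

The forecaster reasoned that C6 would be the more electrophilic alkene carbon because a negative charge developing on C8 should be stabilised inductively by the trifluoromethyl group. C2-C6 should therefore be the bond further along at the transition state. The forecaster reasoned that the acetyl group would lower the nucleophilicity of C5. The forecaster pictured C8 as a carbon becoming quaternary and expected it to be slow to bond with C5. The forecaster expected C5-C8 to be the longer of the two forming distances. For the barrier, the forecaster reasoned that the dipole should be highly reactive but stabilised by the acetyl group. The forecaster argued that the alkene would be activated only inductively and that the quaternary centre would still have to be forced into place. The forecaster concluded that one bond fairly advanced and the other loosely formed would make a central transition state.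

The calculation locates a saddle point with a single imaginary frequency of 304i cm-1. Of the two forming bonds, the optimised structure has a C2-C6 distance of 2.19 Å at the transition state. The forecast of 2.15 Å for C2-C6 was 0.04 Å too short, which counts as a hit. The other new bond shows a C5-C8 distance of 2.69 Å. The forecast of 2.55 Å for C5-C8 was 0.14 Å too short, which counts as a hit. The path ends with a C2-C6 distance of 1.54 Å at the product end of the path and a C5-C8 distance of 1.60 Å.

For the progress of the bonds, charges are IAO charges and bond orders are Wiberg bond orders in the IAO basis, at B3LYP-D3(BJ)/def2-SVP. The saddle point has C2-C6 with a bond order of 0.37 at the transition state and C5-C8 with a bond order of 0.17. Of the bonds already in place, the same structure shows C8-C6 with a bond order of 1.55, C5-C4 with a bond order of 1.17 and C2-N9 with a bond order of 1.35. C2-C6 stands at 36% of its change in bond order, and C5-C8 stands at 18% of its change in bond order. On average the two forming bonds stand at 27% of their change in bond order. The blind forecast that the transition state would be central does not hold: this is an early transition state. Along the path C5-C8 lags behind C2-C6, and along the path the bonds change in one stage. C2-C6 makes up 80% of the stretching of the two forming bonds in the imaginary mode, and C5-C8 makes up 20% of the stretching of the two forming bonds in the imaginary mode.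

Next comes the flow of charge between the partners. Partner A has given up 0.12 e of charge at the transition state, and partner B has taken up 0.12 e of charge at the transition state. The frontier orbitals of this pairing are the HOMO of partner A at -5.2 eV at B3LYP-D3(BJ)/def2-SVP and the LUMO of partner B at -0.6 eV at B3LYP-D3(BJ)/def2-SVP. Across the two possible pairings, the gap from the HOMO of partner A to the LUMO of partner B at B3LYP-D3(BJ)/def2-SVP, 4.6 eV, is smaller than the gap from the HOMO of partner B to the LUMO of partner A at B3LYP-D3(BJ)/def2-SVP, 6.6 eV.

For the energies of the step, here the level is ωB97M-V/def2-TZVP//B3LYP-D3(BJ)/def2-SVP in the gas phase, energies are told in electronic energy and a barrier is measured from the separated molecules, save where something else is named. The electronic distortion energy of partner A at B3LYP-D3(BJ)/def2-SVP in the gas phase, 9.1 kcal/mol, and that of partner B, 9.6 kcal/mol, are about the same. Opposite these costs stands an electronic interaction energy of -23.0 kcal/mol between the two distorted partners at the transition state at B3LYP-D3(BJ)/def2-SVP in the gas phase. The whole step carries a -56.8 kcal/mol reaction energy in electronic energy between the separate, relaxed molecules of the two sides at ωB97M-V/def2-TZVP//B3LYP-D3(BJ)/def2-SVP in the gas phase. The climb to the saddle point comes out as a 9.6 kcal/mol barrier in electronic energy above the complex of the two partners at ωB97M-V/def2-TZVP//B3LYP-D3(BJ)/def2-SVP in the gas phase. The second figure for that climb is a 1.9 kcal/mol barrier in electronic energy above the separated molecules at ωB97M-V/def2-TZVP//B3LYP-D3(BJ)/def2-SVP in the gas phase. The blind forecast of 11.0 kcal/mol for the barrier in electronic energy above the separated molecules at ωB97M-V/def2-TZVP//B3LYP-D3(BJ)/def2-SVP in the gas phase was 9.1 kcal/mol too high.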